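The question is which bonds change in the step `CC(C)(C)[C@@H:1]1[O:2][C:5](=O)[C:9]1(C)C>>CC(C)(C)[CH:1]=[C:9](C)C.O=[C:5]=[O:2]` and how high its barrier is in each setting computed.

C9-C5 and C1-O2 break, C9-C1 rises to a double bond and O2-C5 rises to a double bond. No pair of atoms that stands unbonded in the reactant is joined in the products, so the list has two breaks, two changes of order and nothing else.

The reactant is a lactone with a four-membered ring. Going round that ring one meets C1, O2, C5, C9 and then C1 again. C1 carries one hydrogen and a tert-butyl group, and it is a stereocentre. O2 is the ring oxygen, bonded to C1 and to C5. C5 is the carbonyl carbon, and its doubly bonded oxygen stands outside the ring, with the same double bond drawn in the product. C9 carries two methyl groups and is bonded to C1 and to C5.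

Every bond of the ring is therefore on the list of changes. The two bonds that break share no atom, and the same goes for the two that gain order, so the ring comes apart into two fragments. C1 and C9 stay bonded and make up the alkene, with the hydrogen and the tert-butyl group on C1 and the two methyl groups on C9. With two like groups on C9, the alkene has no cis and trans forms, and C1 is not a stereocentre in it. O2 and C5 stay bonded and make up carbon dioxide, in which C5 has double bonds to both oxygens. No hydrogen changes its atom, and neither the reactant nor the products bear a formal charge.

Each number in a solvent rests on single points at the gas-phase geometries, in electronic energy at B3LYP-D3(BJ)/def2-SVP, and is set against the gas phase; the barrier is counted from the minimum at the reactant end of the path; up to 0.5 kcal/mol counts as about the same.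

For this step the calculation gives a barrier of 36.1 kcal/mol in the gas phase.

With the conductor-like model, acetonitrile lowers the barrier by 3.0 kcal/mol; toluene lowers it by 1.5 kcal/mol.

With SMD, acetonitrile lowers the barrier by 2.5 kcal/mol; toluene lowers it by 0.9 kcal/mol.

Between the conductor-like model and SMD the barrier differs most for toluene: by 0.6 kcal/mol, SMD's being the higher.

The step starts from one molecule and ends in two, the alkene and carbon dioxide.

By charge is meant the IAO charge.

The labelled atoms are the ring atoms as drawn, C1, O2, C5 and C9: C9-C5 and C1-O2 break, C9-C1 rises to a double bond and O2-C5 rises to a double bond.

The labelled atoms bear 0.27 e more charge, whatever its sign, at the transition state than at the reactant end of the path.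

In every 100 steps computed alike whose labelled atoms bear over 0.10 e more charge, signs aside, at the transition state, acetonitrile in the conductor-like model lowers the barrier in 64, raises it in 16 and leaves it about the same in 20: this step belongs to the 64 with the lower barrier; in SMD acetonitrile lowers this step's barrier.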